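`C/[N+:2]([O-:1])=[CH:6]/c1cccs1.CO[C:7]#[CH:8]`

Student: Can you take me through this reaction, atom by atom, from the two molecules to the new ring?

Tutor: Gladly. We begin with the ring of five atoms in which the bonds change: O1, N2, C6, C8 and C7. Three of these atoms come from one molecule and two from the other. The reaction as drawn is `C/[N+:2]([O-:1])=[CH:6]/c1cccs1.CO[C:7]#[CH:8]>>CO[C:7]1=[CH:8][C@@H:6](c2cccs2)[N:2](C)[O:1]1`. The step drawn here, read from left to right, is a 1,3-dipolar cycloaddition of a nitrone to an alkyne.

Read the nitrone atom by atom. O1 carries a formal negative charge and is bonded to N2, which carries a formal positive charge. N2 also holds a methyl group and is joined by a double bond to C6. C6 holds one hydrogen and a thiophene ring, attached through the ring carbon next to sulfur. In the alkyne, C7 and C8 share a triple bond; C7 holds a methoxy group and C8 holds a hydrogen.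

Now compare the two sides of the drawing. O1 and C6 are the outer atoms of the chain O1, N2, C6, and the product links C6 to C8 and O1 to C7. So two bonds form, C6-C8 and O1-C7, and a ring closes. No bond breaks in the drawing. C6-N2 drops to a single bond, and C8-C7, triple on the left, stands as a double bond in the ring. On the right, C6 is a stereocentre that carries its hydrogen, the thiophene ring, N2 and C8, while N2 keeps its methyl group and the formal charges are gone.

Now we follow the path, and two conventions come in. What follows is electronic energy at B3LYP-D3(BJ)/def2-SVP in the gas phase, with each barrier counted from the complex of the two partners, wherever nothing else is named. By bond order is meant the Wiberg bond order in the IAO basis.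

Look at the pair C6 and C8 and at the pair O1 and C7. The point at 24% of the stretch of the path in which the bonds change has an electronic energy at B3LYP-D3(BJ)/def2-SVP in the gas phase of 17.3 kcal/mol above the complex of the two partners, with 2.33 Å for C6-C8 (bond order 0.19), 2.29 Å for O1-C7 (0.17).

Where does the transition state lie? The transition state is reached at 36% of the stretch of the path in which the bonds change.

How high does it stand? The calculation gives a barrier that comes to 19.3 kcal/mol above the complex of the two partners, in electronic energy at B3LYP-D3(BJ)/def2-SVP in the gas phase. Beside it stands a barrier that comes to 21.2 kcal/mol above the complex of the two partners, in electronic energy at ωB97M-V/def2-TZVP//B3LYP-D3(BJ)/def2-SVP in the gas phase.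

How far have the two forming bonds come at that point? The two forming bonds have made 31% of their change in bond order at the transition state, on average: by that measure (under 40% early, over 60% late) it is early; where it lies on the way, in per cent of the stretch, is another measure. The path has a single stage.

Now return to C6-C8 and O1-C7. The point at 97% of the stretch of the path in which the bonds change has an electronic energy at B3LYP-D3(BJ)/def2-SVP in the gas phase of 30.2 kcal/mol below the complex of the two partners, with 1.55 Å for C6-C8 (bond order 0.96), 1.45 Å for O1-C7 (0.94). At 97% of that stretch the path is not yet at its end: the energy there lies 9.2 kcal/mol above the minimum at the product end of the path. The step has a reaction energy that comes to -39.4 kcal/mol between the minima at the two ends of the path, in electronic energy at B3LYP-D3(BJ)/def2-SVP in the gas phase.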